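What has to be known before anything else? The structures, and here they are: `c1(-[c:4]2[cH:3][c:6]3c4c(n[nH]c4c2)Nc2ccccc2O3)cc(nc(N)n1)NC.[CH3:1]>>c12Nc3c4c([nH]n3)C=[C:4](c3nc(nc(NC)c3)N)[C@@H:3]([C:6]4Oc2cccc1)[CH3:1]`. The forecaster thought that the methyl radical would attack C3 and form a new bond from C1 to C3. It reasoned that C3 would become tetrahedral and that the odd electron would be shared over C6 and C4.

What happens here is an attack of a small carbon radical at a ring carbon of a six-membered aromatic ring.

What can be read off the drawing? C3 is the ring carbon that bears a hydrogen in the reactant, and it stands between C4 and C6. C4 carries the pyrimidine ring, and C6 carries the ring oxygen.

What, then, should the barrier depend on? The forecaster judged that addition to a plain benzene ring would be the yardstick and that several features should bring this barrier beneath it. It argued that spin on C6 would gain from the lone pair of the ring oxygen. It reasoned that spin on C4 could spread into the pyrimidine ring. The fused pyrazole ring should extend the conjugation further. The benzo ring of a bicyclic system should also pay a smaller penalty than benzene. The forecaster inferred that a low barrier and an exothermic addition would give an early transition state with a long forming bond.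

Before any energy can be weighed, the terms must be fixed: counting starts at the separate molecules, with gas-phase electronic energy. OrbMol v2 (a neural network potential) supplied geometries and energies.

How high is the climb? This step has a barrier of 6.7 kcal/mol, and the blind forecast of 7.0 kcal/mol for the barrier lay 0.3 kcal/mol too high. The path started from a single initial conformer.

What do the two sides differ by? The step comes to a reaction energy of -18.5 kcal/mol between the separated, relaxed molecules of the two sides.

What happens to the ring around the attacked carbon? In the drawn product C3 is tetrahedral and carries C1, with C3-C6 and C4-C3 as single bonds. How far do those two bonds stretch? The computed reactant has C3-C6 of length 1.37 Å at the start of the path and C4-C3 at 1.42 Å at the path's reactant end. Then come C3-C6 at 1.40 Å at the transition state and C4-C3 at 1.44 Å in the transition structure. Beyond them lie C3-C6 at 1.49 Å at the path's product end and C4-C3 at 1.52 Å at the product end of the path.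

One bond remains to be checked, the new one. The product shows C3-C1 of length 1.55 Å in the path's last minimum. The open question turns on C3-C1 at 2.20 Å at the saddle point, and the forecast of 2.30 Å for C3-C1 came out 0.10 Å too long. The potential stands in for ωB97M-V/def2-TZVPD. A fit to DFT on related steps raised the energy of the separated reactants by four tenths of a kcal/mol.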